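Which bonds have to be made and broken in `[CH3:6][OH:3].C/[N:1]=[CH:2]/C1OCCO1>>[CH2:6]=[O:3].C[NH:1][CH2:2]C1OCCO1`?

Two bonds have to be made, H6-C2 and H3-N1, and two have to be broken, H6-C6 and O3-H3. As drawn, from left to right, this step is an uncatalysed transfer of two hydrogens from an alcohol to an imine. The alcohol on the left is methanol: C6 carries three hydrogens, H6 among them, and O3 carries H3. The imine has its double bond between N1 and C2. N1 carries a methyl group, and C2 carries one hydrogen and a dioxolane ring, bonded through the carbon between the ring's two oxygens. That ring has five members, two oxygens and three carbons.

Now read the right side. The alcohol has become formaldehyde: H6 passes from C6 to C2, H3 passes from O3 to N1, and C6-O3 rises to a double bond. Formaldehyde has two hydrogens on C6 and none on O3. The imine has become an amine: C2-N1 drops to a single bond. N1 now carries the former H3 beside its methyl group and C2, and C2 now carries the former H6 beside its other hydrogen and the ring. C6 and O3 are neighbours in the alcohol, and C2 and N1 are neighbours in the imine. No atom on either side is drawn with a formal charge.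

Only the level of the energy changes: the geometries are those of B3LYP-D3(BJ)/def2-SVP; a reaction energy is the difference between the separate, relaxed molecules of the two sides; electronic energies in the gas phase are used throughout. At B3LYP-D3(BJ)/def2-SVP this step's reaction energy is -5.0 kcal/mol; at ωB97M-V/def2-TZVP it is -2.2 kcal/mol; that is a shift of +2.8 kcal/mol. Among the 168 steps counted for this class, shifts run from +0.2 kcal/mol to +2.8 kcal/mol in eight cases of ten, with a median of +1.7 kcal/mol; this step is among those counted and lies at the upper end of that span. Given a further step of the class, add 1.7 kcal/mol to its reaction energy at B3LYP-D3(BJ)/def2-SVP to estimate the one at ωB97M-V/def2-TZVP; the margin is 1.5 kcal/mol, as far as that span reaches from the median; such a margin covers the move from one level to the other and says nothing of the error left at the second. On this step: -5.0 kcal/mol plus 1.7 kcal/mol gives -3.3 kcal/mol; the calculation at ωB97M-V/def2-TZVP has -2.2 kcal/mol, a gap of 1.1 kcal/mol, inside the margin.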